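Notes on one step. The forecaster saw the drawn structures, the bonds that change, the level and the medium, and nothing else: no number from the calculation reached it.

The step as drawn: `CO[C:4]1=[CH:1][C@@H:3]2[C:2](=O)[O:10][C@H:11]1[C:7](C)=[C:5]2OC>>CO[c:4]1[cH:1][cH:3][c:5](OC)[c:7](C)[cH:11]1.O=[C:2]=[O:10]`. The step drawn here, read from left to right, is a retro-Diels-Alder loss of carbon dioxide from the bicyclic adduct of a 2-pyrone and an alkyne.

Reading the left side: a six-membered carbon ring runs C4, C1, C3, C5, C7, C11, with C1-C4 and C5-C7 drawn double. A bridge of two atoms spans that ring: C3 is joined to the carbonyl carbon C2, C2 to the oxygen O10, and O10 to C11. Methoxy groups stand on C4 and C5, and a methyl group stands on C7. On the right side the same six carbons make a benzene ring, and C2 and O10 leave as part of carbon dioxide. So two bonds must break, C3-C2 and C11-O10.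

The forecaster reasoned that a substituted benzene plus carbon dioxide should make the step strongly exothermic. It concluded that the transition state should therefore come early. The forecaster expected both C11-O10 and C3-C2 to be clearly stretched at the transition state. The forecaster reasoned that the methoxy group on C4 would support positive character building at C11, and that the methoxy group on C5 would do the same for C3, but this pairing is probably mistaken: resonance support would come from the methoxy group on C5 for a charge at C11, and from the one on C4 for a charge at C3. The forecaster thought that the oxygen end would be the easier one to stretch, so C11-O10 should reach the longer distance. The forecaster thought that the two methoxy groups would push electron density into the breaking bonds and lower the barrier.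

Now the calculation, starting with the geometry. The optimised structures have C3-C2 measuring 1.55 Å at the reactant end of the path and C3-C2 measuring 1.67 Å at the transition state. The forecast of 2.10 Å for C3-C2 is 0.43 Å longer than the calculated value. The carbon-oxygen bond comes next, with C11-O10 measuring 1.47 Å at the reactant end of the path and C11-O10 measuring 1.94 Å at the transition state. The forecast of 2.20 Å for C11-O10 is 0.26 Å longer than the calculated value.

Energies are the next question. The level is ωB97X-D/def2-SVP//B3LYP-D3(BJ)/def2-SVP in the gas phase and the energies are given in electronic energy, unless something else is named; a barrier is counted from the reactant at its lowest located minimum. The whole step comes with a -42.0 kcal/mol reaction energy in electronic energy between the separate, relaxed molecules of the two sides at ωB97X-D/def2-SVP//B3LYP-D3(BJ)/def2-SVP in the gas phase. The climb to the saddle point comes out as a barrier in electronic energy above the reactant at its lowest located minimum at ωB97X-D/def2-SVP//B3LYP-D3(BJ)/def2-SVP in the gas phase that comes to 17.7 kcal/mol. The blind forecast of 27.0 kcal/mol for the barrier in electronic energy above the reactant at its lowest located minimum at ωB97X-D/def2-SVP//B3LYP-D3(BJ)/def2-SVP in the gas phase lies 9.3 kcal/mol over the calculated value.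

What remains is the look of the saddle point. The path runs in one stage. For this part, bond orders are Wiberg bond orders in the IAO basis and charges are IAO charges, at B3LYP-D3(BJ)/def2-SVP. The two breaking bonds stand at a bond order of 0.74 for C3-C2 at the transition state and a bond order of 0.44 for C11-O10. Around them the ring and the departing fragment show a bond order of 1.66 for C1-C4, a bond order of 1.50 for C5-C7 and a bond order of 1.37 for O10-C2. For the oxygen of the bridge, the calculation places -0.34 e on O10 at the reactant end of the path and -0.42 e on O10 at the transition state. Bond by bond, C3-C2 has made 19% of its change in bond order, and C11-O10 has made 50% of its change in bond order. The two breaking bonds have made 35% of their change in bond order on average. The pair comes with a synchronicity of 0.56 at the transition state. Along the path C3-C2 lags behind C11-O10. The blind forecast that the transition state would be early holds: the saddle point is early.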